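`C1CC1[C:1]([CH:7]=[CH2:2])=[O:8].C1C[CH:5]=[CH:6]1>>C1CC1[C:1]1=[CH:7][CH2:2][C@H:6]2CC[C@H:5]2[O:8]1`

`c1coc([C:1]([CH:7]=[CH2:2])=[O:8])c1.C1C[CH:5]=[CH:6]1>>c1coc([C:1]2=[CH:7][CH2:2][C@H:6]3CC[C@H:5]3[O:8]2)c1`

Read from left to right, both reactions drawn here are of one class: each is a hetero-Diels-Alder reaction of a heterodiene with an alkene.

Both the cyclopropyl member and the 2-furyl member share the same dienophile, cyclobutene, a four-membered carbon ring with its double bond between C5 and C6. They also share the heterodiene chain O8, C1, C7, C2: a ketone whose carbonyl carbon C1 bears a vinyl group made up of C7 and C2. In each member two bonds form, C2-C6 and O8-C5, and no bond is drawn as breaking. In the same step C6-C5, C1-O8 and C2-C7 each drop to a single bond, and C7-C1 rises to a double bond. The one group that is changed sits on C1. The cyclopropyl member has a three-membered carbon ring there, attached through one ring carbon. The 2-furyl member has a five-membered ring of four carbons and one oxygen, attached through the carbon next to that ring oxygen. C1 is an inner carbon of the heterodiene: it forms no new bond itself and stands next to O8, which does. Each product holds a new six-membered ring of O8, C1, C7, C2, C6 and C5, fused through C6 and C5 to the four-membered ring.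

No structure is optimised anew for either level: the geometries are those of B3LYP-D3(BJ)/def2-SVP; either member's barrier starts from the separated molecules; at 1.0 kcal/mol or less a gap counts as too close to call; every barrier below is an electronic energy in the gas phase. Each member's transition state is the exo one; the endo paths are not compared here.

At M06-2X/def2-TZVP, the cyclopropyl member has a barrier of 21.3 kcal/mol and the 2-furyl member one of 20.0 kcal/mol: the two lie 1.3 kcal/mol apart, and the 2-furyl member has the lower barrier.

The cyclopropyl member's barrier stands at 21.5 kcal/mol and the 2-furyl member's at 20.3 kcal/mol at ωB97M-V/def2-TZVP; between the two lies a gap of 1.2 kcal/mol, the 2-furyl member being the lower.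

Between M06-2X/def2-TZVP and ωB97M-V/def2-TZVP the two barriers move by +0.2 kcal/mol (the cyclopropyl member) and +0.3 kcal/mol (the 2-furyl member): the gap (the 2-furyl member's barrier less the cyclopropyl member's) goes from -1.3 kcal/mol to -1.2 kcal/mol and so moves by 0.1 kcal/mol.

Taking the counted pairs of the class together, 112 pairs of 141 reactions, a barrier's move has a median size of 0.4 kcal/mol, a gap's move one of 0.3 kcal/mol, and eight of ten gaps move by no more than 0.4 kcal/mol; of the 69 pairs whose gap is called at M06-2X/def2-TZVP, the order is kept at ωB97M-V/def2-TZVP by 66, turned round by none and too close to call for 3; the count holds this pair too.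

As for a further pair of this class, the gap at M06-2X/def2-TZVP stands for the gap at ωB97M-V/def2-TZVP, give or take 0.4 kcal/mol in eight cases of ten; a single barrier moves further, though by less than twice as much: 0.4 kcal/mol in the median against 0.3 kcal/mol; what is counted is how the change of level carries through a pair, not the error of either level.

The gap of this pair moves by 0.1 kcal/mol, which lies within the 0.4 kcal/mol of eight in ten; and the order stands: the lower barrier is the 2-furyl member's at M06-2X/def2-TZVP and at ωB97M-V/def2-TZVP.

How often such an estimate holds was counted on some computed cases of the class; for further cases it may hold less often.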